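What could the forecaster see? The structures, the bonds that change, the level and the medium. What stayed hidden? Every number of the calculation. Here is the step as drawn: `c1c(C2CCN(CC2)CNC(=O)c2cncc[c:1]2[Cl:6])[n+]([O-])ccc1.[c:7]1([O-:2])ccc(F)cc1>>C1C(CCN(C1)CNC(=O)c1cncc[c:1]1[O:2][c:7]1ccc(F)cc1)c1[n+]([O-])cccc1.[Cl-:6]`. The step is an attack of an anion at a halogen-bearing aromatic carbon.

You can read the drawing yourself. C1 is a ring carbon bearing Cl6, and O2 is the phenoxide oxygen with the formal negative charge. C1-O2 forms, C1-Cl6 breaks, and Cl6 leaves as chloride.

So how high should the barrier be? The forecaster reasoned that the ring nitrogen and the amide group could both take up the negative charge arriving on the ring. It thought the fluorine would be a small factor, and it judged the oxygen anion to be moderately delocalised and not very aggressive. The forecaster reasoned that a bare anion would be poorly stabilised, and it thought this would favour reaction. The forecaster pictured the phenoxide bound to the amide hydrogen in the reactants, and it reasoned that part of this binding would be given up as the oxygen moved onto C1. It reasoned that the amide hydrogen could stay close to the oxygen, which would soften the penalty. Attack on the ring should also cost energy. Weighing these, the forecaster concluded with a single figure for the barrier.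

And the transition state? The forecaster expected a single displacement with at most a shallow adduct. It expected C1-Cl6 to be noticeably stretched at a transition state close to that adduct, and it expected C1-O2 to lie well within bonding range.

Now the calculation. The origin of energies and coordinates is OrbMol v2, which is a neural network potential. Counting starts at the partners' complex, with gas-phase electronic energy, unless said otherwise.

What is the barrier, then? The step comes with a barrier of 17.0 kcal/mol. The blind guess of 16.0 kcal/mol for the barrier ended up 1.0 kcal/mol too low. Across the whole step the computation shows a reaction energy of -21.9 kcal/mol, between the minima at either end, where the products stay together as one complex. The path was followed from a single starting conformer.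

Next, the geometry. Wiberg bond orders and charges are those of GFN2-xTB. Take C1-O2, the bond that forms. The optimised product has C1-O2 at 1.36 Å at the path's product end, and the saddle point shows C1-O2 of length 1.83 Å at the saddle. The forecast of 1.85 Å for C1-O2 ended up 0.02 Å too long. Beside that length, the saddle point has C1-O2 with a bond order of 0.46 and C7-O2 with a bond order of 1.21.

What about the charge on the two partners? The 4-fluorophenoxide has given up charge at the saddle point, and the substrate has taken up charge at the transition state.

Now for C1-Cl6, the bond that breaks. The saddle point has C1-Cl6 with a bond order of 0.88 at the saddle. In the reactant you see a C1-Cl6 distance of 1.73 Å in the path's first minimum, and the saddle point shows C1-Cl6 of length 1.81 Å in the transition state. The forecast of 2.00 Å for C1-Cl6 was 0.19 Å too long. The potential approximates ωB97M-V/def2-TZVPD. The energy of the saddle point was lowered by three tenths of a kcal/mol, a correction fitted to DFT on like steps.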